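`CC[O:9][CH2:5][CH:3]1CC1`

The ether oxygen O9 carries an ethyl group on one side and the methylene carbon C5 on the other. C5 has four neighbours: O9, the ring carbon C3, the hydrogen H5 and a second hydrogen that bears no label. C3 belongs to a cyclopropane ring; the other two ring members are unlabelled methylene carbons, and C3 bears one hydrogen of its own beside its bond to C5. The reactant is therefore an ethyl ether with a cyclopropylmethyl group on the oxygen. The reaction as drawn is `CC[O:9][CH2:5][CH:3]1CC1>>CC[O+:9]=[CH-:5].C1C[CH2:3]1`. What is called its class here: steps of two public data sets, computed anew, whose bonds form, break and change in order between the same elements and in the same pattern as this one's.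

One molecule enters and two leave. C5-C3 breaks, and the link between the ring and the ether side of the molecule is gone. In the same step C5-H5 breaks and C3-H5 forms, which carries H5 across from C5 to C3. O9-C5 rises to a double bond. At the saddle point C3, C5 and H5 form a ring of three atoms, and O9-C5 lies outside it. The ethyl group stays on O9, and the three carbons of the cyclopropane ring stay bonded to one another. The products are cyclopropane itself, where C3 now bears the former H5 beside its original hydrogen, and a fragment with a carbon-oxygen double bond, where C5 bears one hydrogen and a formal negative charge and O9 bears a formal positive charge.

Gas phase, electronic energies, barriers from the minimum at the reactant end of the path; the geometries come from B3LYP-D3(BJ)/def2-SVP. This step's barrier is 84.6 kcal/mol at B3LYP/def2-SVP and 85.6 kcal/mol at B3LYP-D3(BJ)/def2-SVP: it moves by +1.0 kcal/mol. For that change the class's median is -0.3 kcal/mol over 223 steps computed alike; eight of ten lie between -0.6 kcal/mol and +0.2 kcal/mol; this step lies over the upper end of that span. Between B3LYP/def2-SVP and B3LYP-D3(BJ)/def2-SVP the class's median move is small, -0.3 kcal/mol: on a next step of this class computed alike it is the allowance that counts: 0.5 kcal/mol around the barrier at B3LYP/def2-SVP with the median added, as in eight of ten or more of these steps. This step's own sum, 84.3 kcal/mol, misses its barrier at B3LYP-D3(BJ)/def2-SVP by 1.3 kcal/mol: more than the allowance; taken as it is, the barrier at B3LYP/def2-SVP misses that at B3LYP-D3(BJ)/def2-SVP by 1.0 kcal/mol; this step is one of the 223 steps counted.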